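`O=c1o[cH:5][cH:8][cH:3][cH:2]1.C[Si](C)(C)O[CH:6]=[CH2:4]>>C[Si](C)(C)O[C@@H:6]1[C@@H:5]2OC(=O)[C@@H:2]([CH:3]=[CH:8]2)[CH2:4]1`

`O=c1o[cH:5][cH:8][cH:3][cH:2]1.N#Cc1ccc([CH:6]=[CH2:4])cc1>>N#Cc1ccc([C@@H:6]2[C@@H:5]3OC(=O)[C@@H:2]([CH:3]=[CH:8]3)[CH2:4]2)cc1`

One class holds both reactions shown: taken from left to right as drawn, either one is a Diels-Alder reaction of a 2-pyrone with an alkene.

One group is swapped, the one on C6: the trimethylsiloxy member carries trimethylsiloxy there, the 4-cyanophenyl member carries 4-cyanophenyl. Left-hand side of each reaction: two separate molecules. One is the pyrone, a six-membered ring in which C2 stands next to the carbonyl carbon and C5 next to the ring oxygen, with C3 and C8 between them; drawn with alternating bonds, it has double bonds at C2-C3 and C8-C5. The other is the alkene, with its double bond at C4-C6, C4 as the methylene end and C6 bearing the group. Right-hand side of each reaction: one molecule. The same changes apply to both members. C2-C4 forms and C5-C6 forms. C2-C3, C8-C5 and C4-C6 each drop to a single bond, and C3-C8 rises to a double bond. No bond breaks outright. The product has a new six-membered carbon ring, bridged by the ring oxygen and the carbonyl carbon of the pyrone. On the left-hand side the group sits directly on C6, an atom whose bonds change; on the right-hand side it is on C6 too, now a ring carbon bonded to C5 and C4. In the trimethylsiloxy member oxygen is the atom bonded to C6, with silicon one atom further off. In the 4-cyanophenyl member a benzene ring carbon is bonded to C6, and the cyano group stands further off, across that benzene ring.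

Only the kind of energy changes; level and medium stay B3LYP-D3(BJ)/def2-SVP and the gas phase; reactants and products keep the structures optimised at B3LYP-D3(BJ)/def2-SVP, where their harmonic frequencies are computed as well; one definition serves both members: right-hand side less left-hand side, taken between the separate, relaxed molecules of the two sides; two reaction energies within 1.0 kcal/mol of each other are too close to call; otherwise the more negative one is named as the lower; free energy is meant at 298.15 K, with each molecule as an ideal gas at 1 atm; two molecules end as one in both reactions: translation and rotation are given up for vibration, a loss of entropy that the free energy counts and the electronic energy does not.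

In electronic energy, -25.0 kcal/mol is computed as the reaction energy of the trimethylsiloxy member, -22.9 kcal/mol as that of the 4-cyanophenyl member; the difference comes to 2.1 kcal/mol, and the lower value belongs to the trimethylsiloxy member.

In free energy the reaction energy of the trimethylsiloxy member is -5.1 kcal/mol and that of the 4-cyanophenyl member -4.2 kcal/mol: a difference of 0.9 kcal/mol, too close to call.

The 4-cyanophenyl member's reaction energy less the trimethylsiloxy member's equals the energy of an exchange on paper, in which the 4-cyanophenyl member's reaction runs forwards and the trimethylsiloxy member's backwards.

From electronic energy to free energy, +19.9 kcal/mol is the shift of the trimethylsiloxy member's reaction energy and +18.7 kcal/mol that of the 4-cyanophenyl member's: the difference goes from +2.1 kcal/mol to +0.9 kcal/mol, a change of 1.2 kcal/mol.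

Within the class (168 counted pairs from 123 reactions), a pair's difference changes by a median of 0.3 kcal/mol, against 18.7 kcal/mol for a reaction energy alone, both as sizes; in eight pairs out of ten the change is 0.7 kcal/mol or less; a lower member can be named in electronic energy in 118 pairs: in free energy the same member is lower in 105, the other in none, and the call is too close in 13; this pair is one of the pairs counted for the class.

For a pair of the class that was not counted, the difference in free energy can be put equal to the one in electronic energy, a rule that is off by 0.7 kcal/mol or less eight times out of ten; the lower member stays the lower in 105 of 118 pairs that can be ranked; for a single reaction energy the median shift is 18.7 kcal/mol: at least twice a difference's 0.3 kcal/mol; the 0.7 kcal/mol reflects how the differences scatter, not how accurate the harmonic treatment is.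

In this pair the difference changes by 1.2 kcal/mol, outside the rule's 0.7 kcal/mol; in electronic energy the lower reaction energy belongs to the trimethylsiloxy member; in free energy the call is too close.

How often such an estimate holds was counted on some computed cases of the class; for further cases it may hold less often.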